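The question is which barrier each of the four paths has when the dipole `C=C/[CH:3]=[N+:2](\C)[CH2-:8]` adds to the alkene `C[C:9](CC#N)=[CH2:6]`, and what each transition state looks like.

In the dipole, C3 carries a vinyl group, N2 carries a methyl group, and C8 is a bare methylene end. In the alkene, C6 is a bare methylene end, while C9 carries a methyl group and a cyanomethyl group. The cyano group stands one carbon away from the double bond. Two new carbon-carbon bonds form on every path, and each path closes a ring of five atoms. C3-N2 drops to a single bond on every path, and C6-C9 drops to a single bond as well.

The fork lies in which carbons join. On the two apart paths, C3-C6 forms and C8-C9 forms, as drawn for the exo member: `C=C/[CH:3]=[N+:2](\C)[CH2-:8].C[C:9](CC#N)=[CH2:6]>>C=C[C@@H:3]1[N:2](C)[CH2:8][C@:9](C)(CC#N)[CH2:6]1`. On the two bonded paths, C3-C9 forms and C8-C6 forms, as drawn for the exo member: `C=C/[CH:3]=[N+:2](\C)[CH2-:8].C[C:9](CC#N)=[CH2:6]>>C=C[C@@H:3]1[N:2](C)[CH2:8][CH2:6][C@:9]1(C)CC#N`. Within each pair the same bonds form, and the two paths go by the names exo and endo, with the methyl group on C9 as the reference group. The four products are `C=C[C@H]1C[C@@](C)(CC#N)CN1C` from the exo substituted carbons apart path, `C=C[C@@H]1C[C@@](C)(CC#N)CN1C` from the endo substituted carbons apart path, `C=C[C@@H]1N(C)CC[C@]1(C)CC#N` from the exo substituted carbons bonded path and `C=C[C@H]1N(C)CC[C@]1(C)CC#N` from the endo substituted carbons bonded path.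

From these structures the forecaster reasoned that forming C3-C9 would bring the vinyl group on C3 against a carbon becoming quaternary. The forecaster judged that this would be the costly arrangement. The forecaster reasoned that C3-C6 and C8-C9 would place each substituted carbon next to a bare methylene, and that both bonds would meet little hindrance. The forecaster expected that both apart paths would lie below both bonded paths. The forecaster argued that a cyano group out of conjugation would give the endo arrangement no reward. The forecaster expected that exo would lie slightly below endo in each pair.

What follows is electronic energy at ωB97M-V/def2-TZVP on geometries from B3LYP-D3(BJ)/def2-SVP in the gas phase, with each barrier counted from the separated molecules, wherever nothing else is named. On the barriers, the blind forecast that the barriers would rise in the order the exo substituted carbons apart path, the endo substituted carbons apart path, the exo substituted carbons bonded path and the endo substituted carbons bonded path does not hold: in rising order of the barrier in electronic energy above the separated molecules at ωB97M-V/def2-TZVP//B3LYP-D3(BJ)/def2-SVP in the gas phase: the exo substituted carbons bonded path, -2.9 kcal/mol, and the endo substituted carbons bonded path, -2.2 kcal/mol, about the same; the exo substituted carbons apart path, -0.8 kcal/mol, and the endo substituted carbons apart path, -0.3 kcal/mol, about the same.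

Within the bonded pair, the barrier in electronic energy above the separated molecules at ωB97M-V/def2-TZVP//B3LYP-D3(BJ)/def2-SVP in the gas phase of the endo substituted carbons bonded path and that of the exo substituted carbons bonded path lie 0.7 kcal/mol apart, which counts as about the same. The exo substituted carbons bonded path and the endo substituted carbons bonded path lie too close to name a winner. Across the two pairs, the barrier in electronic energy above the separated molecules at ωB97M-V/def2-TZVP//B3LYP-D3(BJ)/def2-SVP in the gas phase of the exo substituted carbons apart path lies 2.1 kcal/mol above that of the exo substituted carbons bonded path. Beside that gap, the barrier in electronic energy above the separated molecules at ωB97M-V/def2-TZVP//B3LYP-D3(BJ)/def2-SVP in the gas phase of the endo substituted carbons apart path lies 2.6 kcal/mol above that of the exo substituted carbons bonded path. Over all four paths the calculation comes to a range of 2.6 kcal/mol between the lowest and the highest value of the barrier in electronic energy above the separated molecules at ωB97M-V/def2-TZVP//B3LYP-D3(BJ)/def2-SVP in the gas phase in the series.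

Turning to the transition states, the bond orders are of Wiberg's kind, in the IAO basis, at B3LYP-D3(BJ)/def2-SVP. The transition state is early in all four paths. In the pair with the substituted carbons apart, C3-C6 has made 26% of its change in bond order at the transition state of the exo substituted carbons apart path, and C8-C9 has made 28% of its change in bond order. C8-C9 and C3-C6 are about equally far along at the transition state of the exo substituted carbons apart path. For the endo partner, C3-C6 has made 25% of its change in bond order at the transition state of the endo substituted carbons apart path, and C8-C9 has made 28% of its change in bond order. C8-C9 and C3-C6 are about equally far along at the transition state of the endo substituted carbons apart path. In the pair with the substituted carbons bonded, C3-C9 has made 19% of its change in bond order at the transition state of the exo substituted carbons bonded path, and C8-C6 has made 33% of its change in bond order. For the endo partner, C3-C9 has made 21% of its change in bond order at the transition state of the endo substituted carbons bonded path, and C8-C6 has made 33% of its change in bond order. On the balance between the two forming bonds, in rising order of the synchronicity at the transition state: the exo substituted carbons bonded path, 0.74, and the endo substituted carbons bonded path, 0.79, about the same; the endo substituted carbons apart path, 0.95, and the exo substituted carbons apart path, 0.96, about the same.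

The product sides remain to be named: in rising order of the reaction energy in electronic energy between the separate, relaxed molecules of the two sides at ωB97M-V/def2-TZVP//B3LYP-D3(BJ)/def2-SVP in the gas phase: the exo substituted carbons apart path, -71.0 kcal/mol, and the endo substituted carbons apart path, -70.4 kcal/mol, and the endo substituted carbons bonded path, -70.4 kcal/mol, and the exo substituted carbons bonded path, -70.4 kcal/mol, about the same.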